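In `COC(=O)[C@H]1[C@H]([N+](=O)[O-])[C@H:6]2[CH:9]=[N:5][C@@H:4]1[N:3]=[N:7]2>>COC(=O)[C@H]1[C@H]([N+](=O)[O-])[CH:6]=[CH:9][N:5]=[CH:4]1.[N:7]#[N:3]`, a nitro group sits on the carbon bonded to C6, and a methyl ester group sits on the carbon bonded to C4; these two substituted carbons are bonded to each other and each bears one hydrogen. C6 and C4 each bear one hydrogen as well, and three links of two atoms join them: the pair of substituted carbons, the pair N7 and N3, and the pair C9 and N5. N7 stands on C6 and N3 on C4, with a double bond between the two nitrogens; C9 stands on C6 and N5 on C4, with a carbon-nitrogen double bond between them. Any two of these links make up a ring of six atoms, so the reactant holds three such rings. The reaction is the loss of dinitrogen: C6-N7 breaks, N3-C4 breaks, and N7-N3 rises to a triple bond in the departing molecule. In what stays behind, C6-C9 rises to a double bond, C4-N5 rises to a double bond, and N5-C9 drops to a single bond. C6 now bears no nitrogen, and N5 is the sole nitrogen on C4. The new organic product holds one ring of six atoms, five carbons and one nitrogen.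
We have computed 30 reactions of this reaction's class ourselves and counted them into a card (the numbers of one class's reactions, counted together); as drawn, each of them is a retro-Diels-Alder loss of dinitrogen from the bridged adduct of an azine and an alkene or allene; all of them start from the adduct of 3-methyl-1,2,4,5-tetrazine, pyridazine or a 1,2,4-triazine, and a monosubstituted alkene, an (E)-1,2-disubstituted alkene, a 1,1-disubstituted alkene or a cyclopropene; their size: 13 to 15 non-hydrogen atoms in all. Electronic energies throughout, at ωB97M-V/def2-TZVP//B3LYP-D3(BJ)/def2-SVP in the gas phase; barriers are measured from the minimum at the reactant end of the path. On the card the middle eight tenths of the barriers run from 9.3 kcal/mol to 12.6 kcal/mol, around a median of 10.2 kcal/mol. The card checks itself: one member is left out and estimated by the median of the rest, and so each in turn; the mean miss is 1.1 kcal/mol, and for 83% of the members the estimate comes within two kcal/mol. Without this reaction in the count the card's median, its estimate, is 10.2 kcal/mol. For this reaction the calculation gives a barrier of 9.7 kcal/mol. This barrier lies inside the span in which eight of ten of the card's barriers lie. By 0.5 kcal/mol the estimate is too high: a miss smaller than the card's mean error, 1.1 kcal/mol. The two breaking bonds go by length on the card: the shorter of each reaction with the shorter ones, the longer with the longer; at the saddle point, eight of ten of the card's reactions show the shorter breaking bond (N3-C4 here) at 1.77 Å to 1.81 Å; estimate 1.80 Å, calculation 1.76 Å; eight of ten of the card's reactions show the longer breaking bond (C6-N7 here) at 1.83 Å to 1.88 Å; estimate 1.84 Å, calculation 1.87 Å.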